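`CC(C)(C)O[C@H:4]1[CH:6]=[CH:7][CH2:5]1`

C4-C5 breaks, C4-C6 rises to a double bond, C7-C5 rises to a double bond, and C6-C7 drops to a single bond. We put the two reactions on the board side by side: `CC(C)(C)O[C@H:4]1[CH:6]=[CH:7][CH2:5]1>>CC(C)(C)O/[CH:4]=[CH:6]/[CH:7]=[CH2:5]` and `c1ccc([C@H:4]2[CH:6]=[CH:7][CH2:5]2)nc1>>c1ccc(/[CH:4]=[CH:6]/[CH:7]=[CH2:5])nc1`. Both reactants have a four-membered ring, and in both products the four ring carbons form an open chain with two double bonds.

The two reactions differ in one group, and that group stands on C4. In the tert-butoxy member, the oxygen of the group is bound directly to C4. In the 2-pyridyl member, C4 is bound to the ring carbon next to the ring nitrogen. C4 is one end of the breaking bond, and it is also one end of the new double bond to C6. C5, at the other end of the breaking bond, is a plain methylene in both members.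

We have three questions for the calculation. How high is the barrier with each group on C4? How far has C4-C5 come at each saddle point? And where does each step end?

We start with the energies, where energies are given in electronic energy at ωB97M-V/def2-TZVP//B3LYP-D3(BJ)/def2-SVP in the gas phase, unless something else is named, and a barrier is counted from the reactant at its lowest located minimum. With the group swapped on C4, the calculation has this result: Going from the tert-butoxy member to the 2-pyridyl member raises the barrier in electronic energy above the reactant at its lowest located minimum at ωB97M-V/def2-TZVP//B3LYP-D3(BJ)/def2-SVP in the gas phase by 5.7 kcal/mol, from 26.5 kcal/mol to 32.2 kcal/mol.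

Now we look at the two saddle points, taking C4-C5 as our bond, the one that carries the varied group at its end. We fix our measure of progress here: By bond order is meant the Wiberg bond order in the IAO basis, at B3LYP-D3(BJ)/def2-SVP. Setting the optimised structures next to each other, we find that the share of its change in bond order that C4-C5 has made at the transition state of the tert-butoxy member, 46%, and that at the transition state of the 2-pyridyl member, 45%, are about the same.

Where on the path does each saddle point stand? The transition state is central in both members.

We turn to the open chains at the end of each step, and here the reaction energy in electronic energy between the separate, relaxed molecules of the two sides at ωB97M-V/def2-TZVP//B3LYP-D3(BJ)/def2-SVP in the gas phase for the tert-butoxy member, -12.4 kcal/mol, and that for the 2-pyridyl member, -12.6 kcal/mol, are about the same.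

We close with the barriers from the method that supplied the geometries: The barrier in electronic energy above the reactant at its lowest located minimum at B3LYP-D3(BJ)/def2-SVP in the gas phase for the tert-butoxy member, 23.4 kcal/mol, is lower than that for the 2-pyridyl member, 28.3 kcal/mol.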